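`COC(=O)[c:3]1[n:9][cH:7][cH:4][n:2][n:6]1.C[Se][CH:11]=[CH2:8]`

Notes to self on this step, reading the structures before any energy. C3 carries the ester group and sits between two ring nitrogens, N9 and N6. C4 carries a hydrogen, and its ring neighbours are C7 and N2. On the other partner, C11 bears the methylseleno group and C8 is the bare methylene end. The step as drawn: `COC(=O)[c:3]1[n:9][cH:7][cH:4][n:2][n:6]1.C[Se][CH:11]=[CH2:8]>>COC(=O)[C@:3]12[N:9]=[CH:7][C@H:4]([N:2]=[N:6]1)[C@H:11]([Se]C)[CH2:8]2`.

The step drawn here, read from left to right, is a Diels-Alder reaction of an azine with an alkene.

Two bonds form, C3-C8 and C4-C11. In the drawn product, N6-N2 rises to a double bond, N9-C7 rises to a double bond, and C8-C11 drops to a single bond.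

The forecaster reasoned that the selenium lone pair would push electron density onto C8. C3 with its ester group and two ring nitrogen neighbours should be the more electron-deficient terminus, and C8 should seek it. C3-C8 should therefore change before C4-C11. The forecaster concluded that both bonds would form in a single transition state and that the path would run in one stage. The forecaster judged that the transition state would be central. The ester group and the polarizable selenium should lower the barrier relative to a plain alkene.

Now the path, with the conventions written down once. Barriers are counted from the complex of the two partners; unless something else is named they are given in electronic energy, in the gas phase, at B3LYP-D3(BJ)/def2-SVP. By bond order is meant the Wiberg bond order in the IAO basis, by charge the IAO charge.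

The two gaps to watch are C3-C8 and C4-C11. 27% into the stretch of the path in which the bonds change, the electronic energy at B3LYP-D3(BJ)/def2-SVP in the gas phase stands at 16.8 kcal/mol above the complex of the two partners; C3-C8 is 2.30 Å long (bond order 0.17), C4-C11 is 2.47 Å long (0.13).

Where does the transition state lie? The transition state comes at 52% of the stretch of the path in which the bonds change. As for its position, the blind forecast that the transition state would be central holds: the two forming bonds have made 43% of their change in bond order at the transition state, on average: by that measure (under 40% early, over 60% late) it is central; where it lies on the way, in per cent of the stretch, is another measure.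

How high does the transition state stand? The calculation finds a 24.2 kcal/mol barrier in electronic energy above the complex of the two partners at ωB97M-V/def2-TZVP//B3LYP-D3(BJ)/def2-SVP in the gas phase. Beside it stands a 22.9 kcal/mol barrier in electronic energy above the complex of the two partners at B3LYP-D3(BJ)/def2-SVP in the gas phase. The blind forecast of 18.0 kcal/mol for the barrier in electronic energy above the complex of the two partners at B3LYP-D3(BJ)/def2-SVP in the gas phase lies 4.9 kcal/mol under the calculated value.

Do the two new bonds change together or one after the other? C3-C8 is half changed at 53% of the stretch of the path in which the bonds change; C4-C11 is half changed at 61% of that stretch. On the sequence, the blind forecast that C3-C8 would change before C4-C11 along the path has the numbers leaning in its favour: they put C3-C8 ahead, though not by enough on every measure for a firm call. The forecast that the path would run in one stage holds: along the path the bonds change in one stage.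

Now the far side of the saddle, reading the same gaps, C3-C8 and C4-C11. 73% into the stretch of the path in which the bonds change, the electronic energy at B3LYP-D3(BJ)/def2-SVP in the gas phase stands at 16.4 kcal/mol above the complex of the two partners; C3-C8 is 1.80 Å long (bond order 0.74), C4-C11 is 2.02 Å long (0.61).

The point at 73% of that stretch is not the path's end: its energy stands 24.5 kcal/mol above the minimum at the product end of the path. The step as a whole has a reaction energy in electronic energy between the minima at the two ends of the path at B3LYP-D3(BJ)/def2-SVP in the gas phase that comes to -8.1 kcal/mol. B3LYP-D3(BJ)/def2-SVP puts this step's reaction energy too high: on the same geometries ωB97M-V/def2-TZVP gives -15.2 kcal/mol.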